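Question: what does the step `COC(=O)[C:3]1=[C:9](C(F)(F)F)[C@H:1]2[CH:7]=[CH:11][C@@H:2]1[C:6](=O)[O:5]2>>O=[C:6]=[O:5].COC(=O)[c:3]1[cH:2][cH:11][cH:7][cH:1][c:9]1C(F)(F)F` make and break, atom by atom?

The step drawn here, read from left to right, is a retro-Diels-Alder loss of carbon dioxide from the bicyclic adduct of a 2-pyrone and an alkyne.

C3 carries the methyl ester group and C9 the trifluoromethyl group, and a double bond joins these two carbons. C9 is bonded to C1, C3 is bonded to C2, and C1 and C2 hold one hydrogen each. C1 also bears O5 and C7, while C2 also bears C6 and C11. Another double bond joins C7 and C11, which hold one hydrogen each. C6 is a carbonyl carbon bonded to O5, and its doubly bonded oxygen carries no label. The carbocycle of the reactant has six members.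

Two bonds are gone on the product side: C2-C6 breaks and C1-O5 breaks. No pair of atoms that stood apart in the reactant is bonded in the products. C6-O5, drawn single in the reactant, rises to a double bond, and C6 leaves with its two oxygens as carbon dioxide. The other product is a benzene ring, built from C3, C9, C1, C7, C11 and C2 in that order round the ring, in which C2 and C1 keep their hydrogens. C2-C3, C2-C11, C7-C1 and C1-C9, drawn single in the reactant, gain double-bond character. C3-C9 and C11-C7, drawn double in the reactant, stand in the product as bonds of the benzene ring.

Each reaction energy is taken between the separate, relaxed molecules of the two sides; one set of geometries, optimised at B3LYP-D3(BJ)/def2-SVP, serves both levels; all energies are electronic energies in the gas phase.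

For this step the calculation gives a reaction energy of -53.4 kcal/mol at B3LYP/def2-SVP and of -48.1 kcal/mol at B3LYP-D3(BJ)/def2-SVP: a shift of +5.3 kcal/mol.

Among the 367 steps counted for this class, shifts run from +5.4 kcal/mol to +6.4 kcal/mol in eight cases of ten, with a median of +5.7 kcal/mol; this step, one of those counted, lies under that span.

With a further step of this class in hand, add 5.7 kcal/mol to the value at B3LYP/def2-SVP, and the result estimates that step's reaction energy at B3LYP-D3(BJ)/def2-SVP, with a margin of 0.7 kcal/mol (how far that span reaches from its median); what the margin covers is the shift's spread among the counted steps, not the error of either level.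

This step by the rule: -53.4 kcal/mol plus 5.7 kcal/mol comes to -47.7 kcal/mol; at B3LYP-D3(BJ)/def2-SVP the calculation gives -48.1 kcal/mol; the two values lie 0.4 kcal/mol apart, inside the margin; a step beyond the span's end nearer the median can still lie inside the margin, which is the span's longer side.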